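`[N-:9]=[N+:6]=[O:1].CC(=O)C1=CC(=O)[CH:5]=[CH:4]C1=O`

Notes to self: start at the reactant end of the path, where no bond has begun to change and the two molecules share no bond. One is nitrous oxide, a chain of three atoms, N9, N6 and O1, drawn with a formal minus on N9 and a formal plus on N6. The other is a benzoquinone with an acetyl group on its ring. The step as drawn, reacting atoms labelled: `[N-:9]=[N+:6]=[O:1].CC(=O)C1=CC(=O)[CH:5]=[CH:4]C1=O>>CC(=O)C1=CC(=O)[C@H:5]2[N:9]=[N:6][O:1][C@H:4]2C1=O`. The step drawn here, read from left to right, is a 1,3-dipolar cycloaddition of nitrous oxide to an alkene.

Go through the left side atom by atom. In nitrous oxide, N6 is the middle atom, bonded to both N9 and O1, and both of those bonds are drawn double. O1 and N9 are the two ends, and neither carries any other atom. The quinone ring has six atoms, all carbon. C4 and C5 are neighbouring ring carbons joined by a double bond, and each carries one hydrogen. That double bond is the alkene of this step. The ring also holds two ketone carbonyls and a second double bond, which joins the acetyl-bearing carbon to a ring carbon with one hydrogen. C4 and C5 each have a ring carbonyl carbon right beside them. The carbonyl carbon beside C4 is bonded to the acetyl-bearing carbon. The carbonyl carbon beside C5 is bonded to the other carbon of that second double bond. The acetyl-bearing carbon therefore stands one atom away from C4 along that side of the ring.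

Now the right side. Two new bonds form: O1-C4 and N9-C5. No drawn bond breaks. C4-C5 drops to a single bond, and O1-N6 drops to a single bond. N9-N6 is drawn double on both sides of the arrow. The formal charges on N9 and N6 are gone from the product as drawn. C4 and C5 each keep their hydrogen and are drawn as stereocentres. O1 is now bonded to N6 and C4, and N9 to N6 and C5. The acetyl group, both ring carbonyls and the second ring double bond are drawn unchanged. At the saddle point the reacting atoms O1, N6, N9, C5 and C4 form a ring of five atoms.

A bond's progress is the share made of its change in Wiberg bond order from end to end of the path; the energies, electronic, in the gas phase, at B3LYP-D3(BJ)/def2-SVP, count from the complex of the two partners. The barrier comes to 31.0 kcal/mol, the reaction energy to +9.6 kcal/mol. The saddle point in numbers: O1-C4 1.99 Å (bond order 0.39) and N9-C5 1.94 Å (bond order 0.48). The 71 steps of its class, computed alike, have a median of 42% for how far the two forming bonds have come at the saddle point, and eight of ten lie between 39% and 46%; here it is 46% on the mean: this step lies at the upper edge of that span, within a point of its end. Cut in two at their median reaction energy, +0.9 kcal/mol, these steps part so: the half with the lower reaction energies has its saddle points at a median of 40%, the other half at 44%: in this class the bonds have come less far at the saddle points of the steps with the lower reaction energies; this step is of the half with the higher reaction energies. Beside two other classes computed alike, from the most downhill on, each with its median reaction energy and the median of how far the bonds have come at its saddle points: 57 steps of the kind a 1,3-dipolar cycloaddition of an azomethine imine to an alkyne: -58.7 kcal/mol, 24%; 32 steps of the kind a cycloreversion of a primary ozonide to a carbonyl oxide and a carbonyl compound: -10.1 kcal/mol, 54%; this step's own class, 71 steps: +0.9 kcal/mol, 42%. A next step of this step's class has 4 points to allow for around the class's median: eight of ten or more of its steps keep within that; less far the lower that next step's reaction energy. For steps of this kind the more reliable ωB97M-V/def2-TZVP puts the reaction energy about 6 kcal/mol lower than B3LYP-D3(BJ)/def2-SVP does, which would make it about +4 kcal/mol for this step. At ωB97M-V/def2-TZVP the median reaction energy for this step's class would be about -5 kcal/mol in place of +0.9 kcal/mol, so over half of the steps counted for it are downhill, not uphill.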